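What sits at the reacting atoms can be read off the structures as drawn: `CC(C)(C)c1cccc([CH:9]=[O+:8][BH3-:3])c1>>CC(C)(C)c1cccc([CH2:9][O:8][BH2:3])c1`. The step drawn here, read from left to right, is a hydride shift from boron to carbon in the Lewis adduct of a borane and a carbonyl compound.

Which groups stand on the carbon? C9 carries a benzene ring, one hydrogen of its own and a double bond to O8. The ring bears a tert-butyl group meta to C9, and none of the bonds of the ring or of that group changes in this step.

What stands on the oxygen and the boron? O8 has two neighbours, C9 and B3, and carries a formal positive charge. B3 carries a formal negative charge and has four neighbours: O8 and three hydrogens. One of these three is H3, the hydrogen that shifts. The two formal charges cancel, so the reactant is neutral overall.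

Which bonds change between the named atoms? The B3-H3 bond breaks and the H3-C9 bond forms: one bond to hydrogen is lost and one is new. C9-O8 drops to a single bond. B3-O8 is drawn as a single bond on both sides of the arrow. The two other hydrogens on B3 stay where they are, and so does the hydrogen already on C9.

What is new in the product, `[BH2:3][O:8][CH2:9]c1cccc(C(C)(C)C)c1`? C9 now bears two hydrogens beside the benzene ring, and B3 bears two hydrogens and O8, with no formal charge left on either O8 or B3.

On geometries from B3LYP-D3(BJ)/def2-SVP throughout: electronic energies in the gas phase, with barriers from the reactant at its lowest located minimum. From B3LYP/def2-SVP to B3LYP-D3(BJ)/def2-SVP this step's barrier goes from 16.9 kcal/mol to 16.1 kcal/mol: by -0.8 kcal/mol. Of its class 30 steps are computed alike: for them that move has a median of -1.0 kcal/mol, and eight of ten lie between -1.8 kcal/mol and -0.7 kcal/mol: this step lies inside that span. What to allow for on a next step of this class computed alike: 0.8 kcal/mol around the barrier at B3LYP/def2-SVP with the class's median added, as in eight of ten or more of these steps. For this step the sum is 15.9 kcal/mol and the barrier at B3LYP-D3(BJ)/def2-SVP 16.1 kcal/mol: 0.2 kcal/mol apart, within the allowance.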